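Three bonds have to change in `C[CH:5](C)[C@@H:7](c1ccccc1)[O:3][CH:6]=[O:2]>>C[C:5](C)=[CH:7]c1ccccc1.[O:3]=[CH:6][OH:2]`: H5-O2 forms, while H5-C5 and C7-O3 break. As drawn, from left to right, this step is an ester pyrolysis (syn elimination of an acid from a carboxylic or carbonic ester).

Read the reactant atom by atom. C5 carries two methyl groups and H5, and it is joined to C7. C7 carries the phenyl ring and the ester oxygen O3. O3 is joined to C6, and C6 holds O2 by a double bond. C6 also carries a hydrogen of its own, which stays in place. So H5 has to pass from C5 to O2, and the ester group leaves C7 as the acid drawn on the right of the arrow. The phenyl ring stays on C7 and the two methyl groups stay on C5 on both sides of the arrow.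

On the right of the arrow, C5-C7 rises to a double bond, O3-C6 rises to a double bond, and C6-O2 drops to a single bond. The atoms H5, O2, C6, O3, C7 and C5 make up the ring of six atoms that the reacting atoms form at the transition state.

That leaves three matters open: how high the path climbs, where on it the transition state stands, and how far the changing bonds have come at that place. Answering them needs a common measure. Here the level is B3LYP-D3(BJ)/def2-SVP in the gas phase, energies are told in electronic energy and a barrier is measured from the minimum at the reactant end of the path, save where something else is named. By bond order is meant the Wiberg bond order in the IAO basis.

The bonds to look at along the path are H5-O2, H5-C5 and C7-O3. In the calculation, the point at 4% of the stretch of the path in which the bonds change has an electronic energy at B3LYP-D3(BJ)/def2-SVP in the gas phase of 16.4 kcal/mol above the minimum at the reactant end of the path, with 1.81 Å for H5-O2 (bond order 0.04), 1.09 Å for H5-C5 (0.87), 1.57 Å for C7-O3 (0.82).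

How high does the path climb from the reactant end? The climb comes out as a barrier of 43.4 kcal/mol in electronic energy above the minimum at the reactant end of the path at B3LYP-D3(BJ)/def2-SVP in the gas phase. Beside it stands a barrier of 49.2 kcal/mol in electronic energy above the minimum at the reactant end of the path at ωB97M-V/def2-TZVP//B3LYP-D3(BJ)/def2-SVP in the gas phase.

Where on the path does that summit stand? The transition state lies at 73% of the stretch of the path in which the bonds change. Along the path the bonds change in one stage.

How far have the forming and breaking bonds come at the transition state, counted in bond order? At the transition state the three forming and breaking bonds stand, on average, at 51% of their change in bond order; under 40% counts as early and over 60% as late, so it is central; the per cent of the stretch measures something else, the place on the way.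

Back to H5, C5, O2, C7 and O3, now at the transition state. There, the point at 73% of the stretch of the path in which the bonds change has an electronic energy at B3LYP-D3(BJ)/def2-SVP in the gas phase of 43.4 kcal/mol above the minimum at the reactant end of the path, with 1.41 Å for H5-O2 (bond order 0.29), 1.25 Å for H5-C5 (0.53), 2.19 Å for C7-O3 (0.25).

The point at 73% of that stretch is not the path's end: its energy stands 38.4 kcal/mol above the minimum at the product end of the path. The step as a whole comes with a reaction energy of 5.0 kcal/mol in electronic energy between the minima at the two ends of the path at B3LYP-D3(BJ)/def2-SVP in the gas phase.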